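A forecaster looking at this step could see the structures, the bonds that change, the level and the medium, and could see no number from the calculation. The reaction as drawn is `COC(=O)[CH:4]=[N+:8]=[N-:6].CCS[CH:5]=[CH2:2]>>CCS[C@@H:5]1[C@@H:4](C(=O)OC)[N:8]=[N:6][CH2:2]1`. As drawn, from left to right, this step is a 1,3-dipolar cycloaddition of a diazo compound to an alkene. Partner A is `COC(=O)[CH:4]=[N+:8]=[N-:6]`, which bears C4, N6 and N8, and partner B is `[CH2:2]=[CH:5]SCC`, which bears C2 and C5. In partner A, C4 carries the ester group and one hydrogen, and the chain C4, N8, N6 runs through the central nitrogen N8 to the terminal nitrogen N6. In partner B, C5 carries the sulfur with its ethyl group, and C2 is the methylene end of the double bond. Two bonds form, C4-C5 and N6-C2, and they close a five-membered ring containing C4, C5, C2, N6 and N8. C4-N8 drops to a single bond, and C5-C2 drops to a single bond.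

The forecaster reasoned that the sulfur lone pair would push density onto C2. It reasoned that C2 would be the nucleophilic end of the alkene. The forecaster argued that the ester group would make N6 the electrophilic site. It expected the alkene to act as the donor toward N6, and that should bring N6-C2 well along at the transition state. C4-C5 was expected to stay clearly longer, since C4 should be the less electrophilic end and C5 should be the carbon that carries the sulfur. The forecaster judged diazo compounds to be reactive dipoles. It argued that a donor alkene paired with an acceptor dipole would lower the barrier further. The forecaster concluded that the ring would still be far from closed at the transition state, and that this point would lie early on the path.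

The shape of the path is the first thing to settle in the calculation. The path runs in one stage, and along the path N6-C2 and C4-C5 change together. At the saddle point the reacting atoms form a ring of five atoms, and the geometry is s-trans, with the oxygen of the non-reacting carbonyl group on C4 on the side of its bond to C4 away from the double bond C4-N8. The optimised structure has N6-C2 measuring 2.13 Å at the transition state; the forecast of 2.15 Å for N6-C2 is 0.02 Å longer than the calculated value and counts as a hit. The new bond at the ester-bearing carbon comes next, with C4-C5 measuring 2.26 Å: the forecast of 2.50 Å for C4-C5 is 0.24 Å longer than the calculated value. The finished ring then has C4-C5 measuring 1.54 Å at the product end of the path and N6-C2 measuring 1.48 Å.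

How far have the bonds come at the saddle point? Charges are IAO charges and bond orders are Wiberg bond orders in the IAO basis, at B3LYP-D3(BJ)/def2-SVP. The two new bonds show a bond order of 0.34 for C4-C5 at the transition state and a bond order of 0.39 for N6-C2. Along the diazo unit and the alkene stand a bond order of 1.21 for C4-N8, a bond order of 1.51 for C5-C2 and a bond order of 2.27 for N8-N6. C4-C5 has made 35% of its change in bond order, and N6-C2 has made 39% of its change in bond order. On average the two forming bonds stand at 37% of their change in bond order, with a synchronicity of 0.95 at the transition state. The blind forecast that the transition state would be early holds: the transition state is early.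

The frontier orbitals of the two partners are the next thing to look at. The gap from the HOMO of partner A to the LUMO of partner B at B3LYP-D3(BJ)/def2-SVP, 6.9 eV, is larger than the gap from the HOMO of partner B to the LUMO of partner A at B3LYP-D3(BJ)/def2-SVP, 3.8 eV.

The energy of the step remains. For what follows, unless the sentence names something else, read every energy as electronic energy at ωB97M-V/def2-TZVP on geometries from B3LYP-D3(BJ)/def2-SVP in the gas phase and every barrier as measured from the complex of the two partners. Reaching the saddle point means deforming both molecules, and the electronic distortion energy of partner A at B3LYP-D3(BJ)/def2-SVP in the gas phase, 24.7 kcal/mol, is larger than that of partner B, 9.2 kcal/mol. Against that cost stands an electronic interaction energy of -19.5 kcal/mol between the two distorted partners at the transition state at B3LYP-D3(BJ)/def2-SVP in the gas phase. The optimised saddle point carries a barrier of 14.4 kcal/mol above the separated molecules, in electronic energy at B3LYP-D3(BJ)/def2-SVP in the gas phase. Its companion figure is a barrier of 22.6 kcal/mol above the complex of the two partners, in electronic energy at B3LYP-D3(BJ)/def2-SVP in the gas phase. One caution: in a basis of this size each partner borrows the other's basis functions once the two are close, which lowers the complex and the transition state by a few kcal/mol against the separated molecules (basis-set superposition). The surrounding medium is treated next: going from the gas phase to a conductor-like polarizable continuum model of acetonitrile at B3LYP-D3(BJ)/def2-SVP, in electronic energy, raises the barrier, counted from the separated molecules, by 1.7 kcal/mol. For the other solvent, going from the gas phase to a conductor-like polarizable continuum model of toluene at B3LYP-D3(BJ)/def2-SVP, in electronic energy, moves the barrier, counted from the separated molecules, by 0.9 kcal/mol: the two values count as about the same. The ring closure as a whole comes with a -26.0 kcal/mol reaction energy between the minima at the two ends of the path, in electronic energy at ωB97M-V/def2-TZVP//B3LYP-D3(BJ)/def2-SVP in the gas phase. The climb to the saddle point comes out as a barrier of 24.9 kcal/mol above the complex of the two partners, in electronic energy at ωB97M-V/def2-TZVP//B3LYP-D3(BJ)/def2-SVP in the gas phase; the blind forecast of 16.0 kcal/mol for the barrier in electronic energy above the complex of the two partners at ωB97M-V/def2-TZVP//B3LYP-D3(BJ)/def2-SVP in the gas phase lies 8.9 kcal/mol under the calculated value.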